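`O1[C@@](Cn2cnc3c2ncnc3O)(C[C:9](C1=O)=[CH2:4])C.C1CC[CH:7]CC1`

C4-C7 has to form, and C4-C9 becomes single; no bond breaks in the scheme as drawn: `O1[C@@](Cn2cnc3c2ncnc3O)(C[C:9](C1=O)=[CH2:4])C.C1CC[CH:7]CC1>>n1(C[C@]2(C)OC(=O)[C:9]([CH2:4][CH:7]3CCCCC3)C2)c2c(c(ncn2)O)nc1`. As drawn, the step is an attack of a carbon radical at the methylene end of an alkene that bears a carbonyl group. What sits on the atoms involved? C4 carries two hydrogens and is otherwise bonded only to C9. C9 belongs to the ring of the substrate, bonded to the carbonyl carbon of the ester group on one side and to a ring methylene on the other. That ring has five atoms and closes through the ester oxygen. C7 is the radical carbon, with one hydrogen and two ring neighbours. The cyclohexyl radical is a ring of six carbons. In the product as drawn, the unpaired electron stands on C9, beside the carbonyl carbon.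

Two questions stay open. How close are C4 and C7 in the transition state? And how much has the double bond changed there? Neither can be read off the drawing, and a fair reading needs reference lengths on both sides. The double bond of the substrate comes with C4-C9 measuring 1.32 Å at the reactant end of the path. The transition state has C4-C7 of length 2.37 Å in the transition structure, together with C4-C9 measuring 1.34 Å in the transition state. Against these stand a C4-C7 distance of 1.54 Å at the product end and a C4-C9 distance of 1.48 Å in the path's last minimum.

How high does the barrier lie, and where does the step end? Energies need a convention: gas-phase free energy (Grimme's treatment of low modes, 1 atm and 298 K) is meant, measured from the two partners' complex. OrbMol v2 (a neural network potential) produced both geometries and energies. For this step the calculation arrives at a barrier that comes to 5.1 kcal/mol. The balance of the step is a reaction energy that comes to -27.6 kcal/mol between the minima at either end. The start is one located arrangement of the partners, in one conformer, which need not be the lowest. The potential was trained to match ωB97M-V/def2-TZVPD.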